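Question: what barrier does this one step have at each level of theory applied to a single set of optimised structures, and how far does each level stand from the level at which those structures were found?

The reaction is `C[C:3](=[CH2:1])[C:4](F)=[CH2:7].c1coc(C[CH:8]=[O:6])c1>>C[C:3]1=[C:4](F)[CH2:7][C@H:8](Cc2ccco2)[O:6][CH2:1]1`. In the first molecule, a chain of four carbons, C3 carries a methyl group and C4 a fluorine atom, while the chain ends C1 and C7 are plain methylene groups. In the second molecule, C8 is the aldehyde carbon: it is doubly bonded to O6 and carries one hydrogen and a methylene group that links it to the furan ring. The drawing shows what has to change. C7-C8 forms and C1-O6 forms, so two bonds form and a ring closes. C4-C3 rises to a double bond, C7-C4 and C3-C1 each drop to a single bond, and C8-O6 drops to a single bond. The ring of the product has six members, namely C3, C4, C7, C8, O6 and C1, and the furan ring stays outside it, attached through the methylene group on C8.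

The step drawn here, read from left to right, is a hetero-Diels-Alder reaction of a diene with a heterodienophile.

The saddle point is endo, and in it the reacting atoms form a ring of six atoms. It and the minima on both sides were optimised at B3LYP-D3(BJ)/def2-SVP, and each other level here is a single point on those structures. Two questions stand open. How high is the barrier at the level of the geometry, and what does the step release or cost overall? What do the other levels give for this same saddle point?

The level is B3LYP-D3(BJ)/def2-SVP in the gas phase, the energies are given in electronic energy and a barrier is counted from the separated molecules, unless something else is named. The climb to the saddle point comes out as a barrier that comes to 19.5 kcal/mol in electronic energy above the separated molecules at B3LYP-D3(BJ)/def2-SVP in the gas phase. The ring closure as a whole comes with a -29.3 kcal/mol reaction energy in electronic energy between the separate, relaxed molecules of the two sides at B3LYP-D3(BJ)/def2-SVP in the gas phase.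

What does a different functional give on these structures? The first single point is M06-2X/6-31G(d). Its energies yield a barrier that comes to 21.9 kcal/mol in electronic energy above the separated molecules at M06-2X/6-31G(d)//B3LYP-D3(BJ)/def2-SVP in the gas phase. For the whole step they yield a -35.4 kcal/mol reaction energy in electronic energy between the separate, relaxed molecules of the two sides at M06-2X/6-31G(d)//B3LYP-D3(BJ)/def2-SVP in the gas phase. Against the level of the geometry, going from B3LYP-D3(BJ)/def2-SVP to M06-2X/6-31G(d)//B3LYP-D3(BJ)/def2-SVP, in electronic energy in the gas phase, raises the barrier, counted from the separated molecules, by 2.4 kcal/mol.

What changes when this functional stays and the basis set is exchanged? The next single point is M06-2X/def2-TZVP. Here the climb comes out as a barrier that comes to 25.3 kcal/mol in electronic energy above the separated molecules at M06-2X/def2-TZVP//B3LYP-D3(BJ)/def2-SVP in the gas phase. The whole step comes with a -30.3 kcal/mol reaction energy in electronic energy between the separate, relaxed molecules of the two sides at M06-2X/def2-TZVP//B3LYP-D3(BJ)/def2-SVP in the gas phase. Against the level of the geometry, going from B3LYP-D3(BJ)/def2-SVP to M06-2X/def2-TZVP//B3LYP-D3(BJ)/def2-SVP, in electronic energy in the gas phase, raises the barrier, counted from the separated molecules, by 5.8 kcal/mol.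

And with this basis set kept and another functional in place? The remaining single point is ωB97X-D/def2-TZVP. The calculation arrives at a barrier that comes to 25.1 kcal/mol in electronic energy above the separated molecules at ωB97X-D/def2-TZVP//B3LYP-D3(BJ)/def2-SVP in the gas phase. The whole step comes with a -29.5 kcal/mol reaction energy in electronic energy between the separate, relaxed molecules of the two sides at ωB97X-D/def2-TZVP//B3LYP-D3(BJ)/def2-SVP in the gas phase. Against the level of the geometry, going from B3LYP-D3(BJ)/def2-SVP to ωB97X-D/def2-TZVP//B3LYP-D3(BJ)/def2-SVP, in electronic energy in the gas phase, raises the barrier, counted from the separated molecules, by 5.6 kcal/mol.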